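In `C[C:1]([CH:5]=[CH2:3])=[CH2:2].C/[N:7]=[CH:8]/C1CC1>>C[C:1]1=[CH:5][CH2:3][N:7](C)[C@@H:8](C2CC2)[CH2:2]1` I have two bonds to make, C2-C8 and C3-N7. I write down what else the drawing demands. C2-C1 drops to a single bond. C5-C3 drops to a single bond. C8-N7 drops to a single bond. C1-C5 rises to a double bond. That is the whole job as drawn, and I commit to it for all four members.

Now I count the reacting atoms: C1, C2, C3, C5, N7 and C8. At the transition state they form a ring of six atoms, in every member.

Next I pin down who is who. The diene is `[CH2:3]=[CH:5][C:1](=[CH2:2])C` throughout. Its methyl group sits on C1, one of the two inner carbons, and C5 is the other inner carbon. C2 and C3 are its two ends. C2 is the end attached to C1, and C3 is the end attached to C5. The other molecule is an imine. N7 carries a methyl group in all four members. C8 carries one hydrogen and the group that varies. I look at one product to be sure of the connections. In `C[C:1]1=[CH:5][CH2:3][N:7](C)[C@@H:8](C2CC2)[CH2:2]1` the ring holds N7 with its methyl group, C8 with the cyclopropyl group, and a double bond between C1 and C5. C2 now joins C1 to C8, and C3 joins C5 to N7. Good.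

Now the four imines. `C/[N:7]=[CH:8]/C1CC1` has a cyclopropyl group on C8. `C/[N:7]=[CH:8]/C1OCCO1` has a 1,3-dioxolan-2-yl group there. `C/[N:7]=[CH:8]/c1ccncc1` has a 4-pyridyl group there. `CC/[CH:8]=[N:7]/C` has an ethyl group there. The variation therefore sits directly on a reacting atom, and N7, C2 and C3 look alike as drawn across the series.

I sort the groups by the atom that touches C8. In the cyclopropyl, 1,3-dioxolan-2-yl and ethyl members that atom is a saturated carbon. In the 4-pyridyl member it is a ring carbon with a double bond of its own. I sort them a second way, by what else the group holds. The attached carbon of the 1,3-dioxolan-2-yl group carries two oxygens. The 4-pyridyl group has a ring nitrogen opposite the point of attachment. The cyclopropyl group is a ring of three carbons. The ethyl group is an open chain.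

That leaves the open questions. How high is the climb for each member? How far have the new bonds come at the transition state? Which other quantity changes from member to member along with the barrier?

I settle the terms for the energies: what follows is electronic energy at ωB97M-V/def2-TZVP on geometries from B3LYP-D3(BJ)/def2-SVP in the gas phase, with each barrier counted from the separated molecules, wherever nothing else is named. Each member's transition state is the endo one; the exo paths are not compared here. I take all four climbs at once. The calculation ranks them, in rising order of the barrier in electronic energy above the separated molecules at ωB97M-V/def2-TZVP//B3LYP-D3(BJ)/def2-SVP in the gas phase: the 4-pyridyl member, 23.4 kcal/mol; the 1,3-dioxolan-2-yl member, 25.2 kcal/mol; the ethyl member, 27.5 kcal/mol, and the cyclopropyl member, 27.9 kcal/mol, about the same. The spread comes to a range of 4.5 kcal/mol between the lowest and the highest value of the barrier in electronic energy above the separated molecules at ωB97M-V/def2-TZVP//B3LYP-D3(BJ)/def2-SVP in the gas phase in the series.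

Now I look inside the transition states. Charges are IAO charges and bond orders are Wiberg bond orders in the IAO basis, at B3LYP-D3(BJ)/def2-SVP. How far have the two new bonds come? On average the two forming bonds stand at 40% of their change in bond order at the transition state of the 1,3-dioxolan-2-yl member, and on average the two forming bonds stand at 41% of their change in bond order at the transition state of the cyclopropyl member. On average the two forming bonds stand at 41% of their change in bond order at the transition state of the 4-pyridyl member, and on average the two forming bonds stand at 40% of their change in bond order at the transition state of the ethyl member. Where does each saddle point stand on its path? The transition state of the 1,3-dioxolan-2-yl member is early. The transition state of the cyclopropyl member is central, the transition state of the 4-pyridyl member is central, and the transition state of the ethyl member is central.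

How evenly do the two bonds change? In rising order of the synchronicity at the transition state: the 4-pyridyl member, 0.74; the cyclopropyl member, 0.91, and the 1,3-dioxolan-2-yl member, 0.92, and the ethyl member, 0.95, about the same. I set the two new bonds against each other in two members. At the transition state of the 4-pyridyl member, C3-N7 is further along than C2-C8, and at the transition state of the ethyl member, C3-N7 and C2-C8 are about equally far along.

Now I go to the end of the path, the drawn ring. For the closure with the cyclopropyl group the calculation gives a reaction energy of -33.1 kcal/mol in electronic energy between the separate, relaxed molecules of the two sides at ωB97M-V/def2-TZVP//B3LYP-D3(BJ)/def2-SVP in the gas phase for the cyclopropyl member. Beside it stands a reaction energy of -35.6 kcal/mol in electronic energy between the separate, relaxed molecules of the two sides at ωB97M-V/def2-TZVP//B3LYP-D3(BJ)/def2-SVP in the gas phase for the 1,3-dioxolan-2-yl member. Next comes a reaction energy of -33.4 kcal/mol in electronic energy between the separate, relaxed molecules of the two sides at ωB97M-V/def2-TZVP//B3LYP-D3(BJ)/def2-SVP in the gas phase for the 4-pyridyl member. The fourth entry is a reaction energy of -32.3 kcal/mol in electronic energy between the separate, relaxed molecules of the two sides at ωB97M-V/def2-TZVP//B3LYP-D3(BJ)/def2-SVP in the gas phase for the ethyl member.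

Does the reaction energy go along with the barrier here?

Among the four members, in three of the four pairs that differ in both, the lower barrier in electronic energy above the separated molecules at ωB97M-V/def2-TZVP//B3LYP-D3(BJ)/def2-SVP in the gas phase goes with the lower reaction energy between the separate, relaxed molecules of the two sides, in the other one with the higher; in one further pair the barrier differs though the reaction energy does not.

I turn now to C8, the atom that bears the varied group. The calculation sets its charges out, in rising order of the charge on C8 at the transition state: the 1,3-dioxolan-2-yl member, -0.02 e, and the 4-pyridyl member, 0.00 e, about the same; the cyclopropyl member, 0.03 e, and the ethyl member, 0.03 e, about the same.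

Does the charge on C8 go along with the barrier here?

Among the four members, in every pair that differs in both, the lower barrier in electronic energy above the separated molecules at ωB97M-V/def2-TZVP//B3LYP-D3(BJ)/def2-SVP in the gas phase goes with the more negative charge on C8 at the transition state; in one further pair the barrier differs though that charge does not.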